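`C[CH:2]=[C:7]=O.CC(C)[CH:1]=[O:4]>>CC(C)[C@H:1]1[C@H:2](C)[C:7](=O)[O:4]1`

`C[CH:2]=[C:7]=O.COC[CH:1]=[O:4]>>COC[C@H:1]1[C@H:2](C)[C:7](=O)[O:4]1`

The two reactions shown share their class: either one, taken from left to right as drawn, is a [2+2] cycloaddition of a ketene with a carbonyl compound to a beta-lactone.

The single change between the two reactions is the group on C1: isopropyl in the isopropyl member, methoxymethyl in the methoxymethyl member. The left-hand side of each holds two separate molecules: the ketene, with C7 doubly bonded to C2 and to its oxygen and a methyl group on C2, and an aldehyde, whose carbon C1 is doubly bonded to O4. The right-hand side of each holds one molecule, a beta-lactone with a four-membered ring of C1, C2, C7 and O4. That ring has two bonds absent from the left-hand side: C2-C1 and C7-O4. The double bonds C2-C7 and C1-O4 are gone: each drops to a single bond. On both sides the changed group stands directly on C1, an atom whose bonds change. The isopropyl member has a carbon bearing two methyl groups there, the methoxymethyl member a methylene carbon bearing the methoxy oxygen.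

At neither level is a structure relaxed again: reactants and products stand as optimised at B3LYP-D3(BJ)/def2-SVP; two reaction energies within 1.0 kcal/mol of each other are too close to call; otherwise the more negative one is named as the lower; neither the kind of energy nor the medium changes: each number is an electronic reaction energy in the gas phase; both reaction energies are defined alike: the difference between the separate, relaxed molecules of the two sides, with the left-hand side subtracted.

At B3LYP/def2-SVP, -29.2 kcal/mol is computed as the reaction energy of the isopropyl member, -32.0 kcal/mol as that of the methoxymethyl member, so that the methoxymethyl member lies 2.8 kcal/mol lower.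

Taken at B3LYP-D3(BJ)/def2-SVP, the reaction energy is -34.4 kcal/mol in the isopropyl member's case and -36.3 kcal/mol in the methoxymethyl member's: a difference of 1.9 kcal/mol, and the methoxymethyl member lies lower.

Subtracting the isopropyl member's reaction energy from the methoxymethyl member's gives the energy of a formal exchange: the methoxymethyl member's reaction forwards, the isopropyl member's backwards.

As the level changes, the isopropyl member's reaction energy shifts by -5.2 kcal/mol, the methoxymethyl member's by -4.3 kcal/mol; the difference was -2.8 kcal/mol and becomes -1.9 kcal/mol: a change of 0.9 kcal/mol.

In this class, where 461 pairs of 357 reactions are counted, this change of level shifts a reaction energy by 5.4 kcal/mol and the difference within a pair by 0.9 kcal/mol, median sizes; in eight pairs out of ten the difference changes by at most 1.5 kcal/mol; for the 396 pairs that can be ranked at B3LYP/def2-SVP, the ranking at B3LYP-D3(BJ)/def2-SVP is the same in 379, reversed in none and too close to call in 17; this pair was itself counted.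

In the case of one more pair from this class, no correction is applied: the difference at B3LYP/def2-SVP is taken over at B3LYP-D3(BJ)/def2-SVP, and eight times out of ten that misses by 1.5 kcal/mol or less; the ranking is kept in 379 of 396 ranked pairs; one reaction energy alone shifts by 5.4 kcal/mol in the median, at least double the 0.9 kcal/mol of a difference; the accuracy of either level is not what these counts test.

The rule, applied to this pair, misses by 0.9 kcal/mol, within the 1.5 kcal/mol allowed; and the methoxymethyl member keeps the lower reaction energy from B3LYP/def2-SVP to B3LYP-D3(BJ)/def2-SVP.

How often such an estimate holds was counted on some computed cases of the class; for further cases it may hold less often.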